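Start with what hangs on the reacting atoms. The step as drawn is `Fc1ccc([C:1]#[N+:7][CH2-:4])cc1.COC[C:9]#[N:8]>>COC[C:9]1=[N:8][CH2:4][N:7]=[C:1]1c1ccc(F)cc1`. On the left-hand partner, C1 carries a benzene ring with a fluorine para to it, and N7 stands between C1 and C4. C4 is a methylene end with two hydrogens on it. It bears the formal negative charge, and N7 bears the formal positive charge. On the right-hand partner, C9 carries a methoxymethyl group, with the ether oxygen one carbon away from it, and N8 is the bare end of the cyano group, bonded to C9 alone. The fluorine and the ether oxygen both sit away from every bond that changes, and the drawn step leaves them untouched.

The product is drawn with a five-membered ring. Going round it from C1 you pass C9, N8, C4 and N7, then come back to C1. Two bonds form, C1-C9 and C4-N8. C9-N8 and C1-N7, triple bonds on the left, are drawn as double bonds in the ring. The aryl ring stays on C1, the methoxymethyl group stays on C9, and C4 keeps its two hydrogens and ends up between N7 and N8.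

The step drawn here, read from left to right, is a 1,3-dipolar cycloaddition of a nitrile ylide to a nitrile.

The drawing leaves open what a chemist planning this step wants to know: where the top of the climb lies and how high it is. What follows is electronic energy at B3LYP-D3(BJ)/def2-SVP in the gas phase wherever nothing else is named, with each barrier counted from the complex of the two partners. The charges are IAO charges and the bond orders are of Wiberg's kind, in the IAO basis.

Watch the two pairs of atoms that must join, C1 with C9 and C4 with N8: at 1% of the stretch of the path in which the bonds change the electronic energy at B3LYP-D3(BJ)/def2-SVP in the gas phase is 4.6 kcal/mol above the complex of the two partners, with C1-C9 at 2.66 Å (bond order 0.07), C4-N8 at 2.81 Å (0.04).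

Where does the transition state lie? The transition state comes at 42% of the stretch of the path in which the bonds change. How far have the bond changes come at that point? Judged by how far the bond changes have come at the transition state, 25% on average (under 40% early, over 60% late), the transition state is early; the per cent of the stretch says where it lies on the way, which is another measure. How high is the climb to it? The calculation puts it at a barrier of 9.9 kcal/mol in electronic energy above the complex of the two partners at B3LYP-D3(BJ)/def2-SVP in the gas phase. Beside that stands a barrier of 11.6 kcal/mol in electronic energy above the complex of the two partners at ωB97M-V/def2-TZVP//B3LYP-D3(BJ)/def2-SVP in the gas phase.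

Along the path the bonds change in one stage. Now look again at C1 with C9 and C4 with N8: at 76% of the stretch of the path in which the bonds change the electronic energy at B3LYP-D3(BJ)/def2-SVP in the gas phase is 13.1 kcal/mol below the complex of the two partners, with C1-C9 at 1.90 Å (bond order 0.74), C4-N8 at 1.76 Å (0.79).

At 76% of that stretch the path is not yet at its end: the energy there lies 40.0 kcal/mol above the minimum at the product end of the path. For the whole step the calculation has a reaction energy in electronic energy between the minima at the two ends of the path at B3LYP-D3(BJ)/def2-SVP in the gas phase that comes to -53.1 kcal/mol.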